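Start with what the forecaster could see, and what not. It had the structures, the bonds that change, the level and the medium; it had no number from the calculation. You get the same view of the reaction as drawn: `COc1cc2c(cc1[C@H](C)[N@@H+:3]([C@@H](C)c1ccccc1)[C@@:2](Oc1ccccc1)(OC(C)(C)C)[O-:5])C=CC(C)(C)O2.[nH:9]1[c:7](cccc1)=[O:8]>>O(c1cc2OC(C)(C=Cc2cc1[C@@H]([N:3]([C@:2]([OH:5])(OC(C)(C)C)Oc1ccccc1)[C@@H](C)c1ccccc1)C)C)C.[OH:8][c:7]1cccc[n:9]1`. The change drawn is a proton relay through 2-pyridone which converts a zwitterionic tetrahedral adduct into the neutral form.

Read the structures before anything else. In the substrate, N3 bears H3 and a positive charge, and O5 bears a negative charge. N3 and O5 are both bonded to C2, which also carries a phenoxy oxygen and a tert-butoxy oxygen. In the pyridone, H9 is bonded to N9, and O8 is joined to C7. Which bonds must change? O5-H9 forms and H3-O8 forms, while N3-H3 breaks and N9-H9 breaks.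

How high should the barrier be? The forecaster reasoned that the separated charges would be poorly supported in the gas phase. It reasoned that removing them would pay for the pyridine tautomer, which it mistook for the less favoured one; in the gas phase the free hydroxypyridine is slightly more stable than the pyridone. The forecaster argued that the ring could accept and donate at once, with little movement of its heavy atoms. It concluded that the barrier should be low.

And what should the transition state look like? The forecaster expected the very basic alkoxide at O5 to pull hard on H9. It expected H9 to stand between O5 and N9, leaning toward N9. The forecaster reasoned that the negative charge developing on the pyridone would make O8 basic enough to draw on H3. It expected N3-H3 to be stretched well beyond its normal length.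

Now you can set the calculation beside all that. The source of both geometries and energies is a neural network potential named OrbMol v2. The scale is gas-phase free energy (low modes after Grimme, 1 atm and 298 K), from the minimum on the reactant side; at the reactant end the molecules form a single complex.

So how high is the step? The calculation shows a barrier of 3.9 kcal/mol. The blind guess of 4.0 kcal/mol for the barrier ended up 0.1 kcal/mol too high. For the step as a whole you get a reaction energy that comes to 2.4 kcal/mol from the first minimum to the last, where the products lie together as one complex. At this level the step is uphill between those minima, so the guess that removing the charges would pay for the change did not hold. One conformer and arrangement of the partners was followed, and a lower one may exist.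

Turn to the geometry, and take H9 as your first hydrogen. The computed saddle point has O5-H9 at 1.04 Å at the saddle. The forecast of 1.25 Å for O5-H9 lay 0.21 Å too long. In the product you find O5-H9 measuring 1.00 Å at the product end.

What about the bond that H9 leaves? The reactant has N9-H9 of length 1.05 Å in the path's first minimum, and the saddle point has N9-H9 at 1.58 Å at the saddle.

How far has each bond changed at that point? The Wiberg bond orders come from GFN2-xTB. The two bonds to H9 come out with a bond order of 0.69 for O5-H9 in the transition state and a bond order of 0.16 for N9-H9. The two bonds to H3 come out with a bond order of 0.38 for H3-O8 and a bond order of 0.49 for N3-H3. The carbon-oxygen bonds carry numbers as well: you have a bond order of 1.06 for C2-O5 and a bond order of 1.30 for O8-C7.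

Where does H3 stand, then? On the pyridone side, the saddle point has H3-O8 of length 1.28 Å at the saddle, and the product has H3-O8 measuring 1.00 Å at the path's product end.

That leaves the bond at N3. The reactant has N3-H3 at 1.04 Å at the reactant end, and the saddle point has an N3-H3 separation of 1.23 Å at the saddle. The guess of 1.20 Å for N3-H3 ended up 0.03 Å too short. The potential mimics ωB97M-V with def2-TZVPD. A shift fitted to DFT on like steps lowered the energy of the saddle point by three tenths of a kcal/mol.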